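The groups beside the moving part are the first thing to read in `c1(n[cH:10][c:7]2c(c1O)nc[cH:8][c:1]2-[c:9]1[c:2]([O:3]C)ccc[cH:6]1)-c1[nH]nc(C)n1`, where a methoxyphenyl ring is joined through C9-C1 to a core of fused six-membered rings that also bears a hydroxyl group and a methyltriazole ring. Around C9-C1, C7 belongs to a fused ring, C8 bears a hydrogen, C2 bears a methoxy group and C6 bears a hydrogen. The step is the passage of two joined aromatic rings through a common plane. In the flat form C2 lines up with C8, and C6 with C7. A second flat form, C2 beside C7, was left out. The numbers in this discussion have one origin. The source of coordinates and energies is OrbMol v2, which is a neural network potential. A blind forecast came first, made from the drawing and the motion alone.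

The forecaster read the moving ring as a phenyl group on the alpha position of naphthalene, with the plain carbon C8 on one side of C1 and the ring-fusion carbon C7 on the other, whose neighbouring carbon carries H10 in a peri position. The chosen passage was judged the easier of the available routes, as the methoxy side met the open C8 edge while H6 met the peri edge, and the reverse would have driven oxygen into H10. Even so, both contacts had to occur together, and H6 against H10 was taken as the severe one. O3 against H8 was assigned a moderate penalty, softened by the small oxygen, a methyl able to point away from the core, and a mild attraction between its lone pairs and the polarised hydrogen on this electron-poor ring. Splaying of the angles at C1 and C9 and slight buckling of the rings were expected to relieve some of the cost, while the hydroxyl and triazole groups were set aside as remote. At the start, the forecaster reasoned, weak conjugation would lose to peri and ortho crowding and leave the rings steeply twisted.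

Counting starts at the starting form, in gas-phase electronic energy. The passage carries a barrier of 17.4 kcal/mol. The path was traced from one initial conformer. On the barrier the forecaster said 13.0 kcal/mol, which is 4.4 kcal/mol too low. The end minus the start comes to 0.0 kcal/mol, and the two count as level. The potential was trained to match ωB97M-V with def2-TZVPD. The geometry completes the account. The twist of one ring against the other reads 12° in the transition state, against about 65° at the start and about 65° at the end. For the twist at the start the forecast came to 68°, about 3° too wide. The torsion C2-C9-C1-C7 measures 164° in the transition structure. The contacts come next. At the transition state, where C2 meets C8, O3···H8 is down to 1.99 Å. On the edge where C6 faces C7, the closest contact at the transition state is H6···H10 at 1.63 Å. The frame around the moving bond remains. C9-C1 measures 1.51 Å at the saddle, against 1.49 Å at the start and 1.49 Å at the end. The angle C6-C9-C1 is 120° at the start, 122° at the saddle point and 120° at the end.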